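Let us begin with what the forecaster has to go on: the structures, the bonds that change, the level, the medium and what is asked. It sees no number of the calculation. Here is the step on the board: `c1(/C=C2/C(c3c(O)c[c:9]([cH:3][c:4]3O2)[O:10][C:5](C)(C)[CH:2]=[CH2:1])=O)n(C)ccc1>>O=C1/C(=C/c2cccn2C)O[C:4]2[C@H:3]([C:9](C=C(C1=2)O)=[O:10])[CH2:1][CH:2]=[C:5](C)C`.

Let us read it atom by atom. C1 is the terminal methylene carbon of the side chain, and C2 is its neighbour. C5 carries two methyl groups and is joined to O10. O10 is attached to the ring carbon C9. C3 is the ring carbon between C9 and C4, and it carries a hydrogen. Across the arrow, C1-C3 forms and C5-O10 breaks. O10-C9 becomes a double bond. C2-C5 also turns into a double bond, and C1-C2 becomes a single bond. C9-C3 and C4-C3 each drop to a single bond.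

The change drawn is a Claisen rearrangement of an allyl aryl ether.

Now the forecaster's reasoning. The forecaster reasoned that the keto ring in the product pays in full for the disrupted ring, so the step should be costly. It reasoned that the two methyl groups make the breaking bond a weaker, tertiary one. The forecaster argued that they stabilise positive character at C5, so the barrier should drop. The forecaster thought that the conjugated ketone makes the aryloxy fragment a good leaving partner. It thought that the ring oxygen and the hydroxyl group help the attack at C3 a little. For the transition state, the forecaster expected a dissociative allyl-phenoxy character. The forecaster reasoned that the tertiary centre lets the bond break run ahead of the bond formation, so C1-C3 should be long. It expected C5-O10 to be stretched well beyond its normal length.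

Now we put up the calculation.

Energies and structures were taken from OrbMol v2, which is a neural network potential.

We agree on one convention: energies are gas-phase electronic energy, counted from the reactant-side minimum, except where stated.

For the two minima we note a reaction energy of 3.1 kcal/mol from start to end of the path. And how high is the step? We write down a barrier of 32.4 kcal/mol, and the blind forecast of 31.0 kcal/mol for the barrier turned out 1.4 kcal/mol too low. The path was followed from one initial conformer.

Next, the bonds. The Wiberg bond orders were computed with GFN2-xTB.

Around the ring carbon C3 the calculation finds a C9-C3 bond order of 1.16 at the saddle point and a C4-C3 bond order of 1.28. For the other bonds whose order changes we add an O10-C9 bond order of 1.46, a C2-C5 bond order of 1.38 and a C1-C2 bond order of 1.52.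

We come to the breaking bond. The optimised reactant has a C5-O10 distance of 1.45 Å at the path's reactant end. Opposite it we write a C5-O10 bond order of 0.25 at the transition state. Beside that comes a C5-O10 distance of 2.14 Å in the transition state, and the guess of 2.40 Å for C5-O10 lay 0.26 Å too long.

That leaves the forming bond. The product has C1-C3 of length 1.57 Å in the path's last minimum. On the board we add a C1-C3 bond order of 0.30 in the transition structure. Beside that comes a C1-C3 distance of 2.23 Å in the transition structure, and the forecast of 2.45 Å for C1-C3 turned out 0.22 Å too long. The potential approximates ωB97M-V/def2-TZVPD. The energy of the saddle point was lowered by three tenths of a kcal/mol, to agree with DFT on like steps.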